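The azide `N#CC[N:2]=[N+:8]=[N-:4]` carries a cyanomethyl group on N2, while N4 is its free terminal nitrogen and N8 sits between them. In the alkene `[CH2:1]=[C:9](C)C1CC1`, C9 bears a methyl group and a cyclopropyl ring, and C1 is an unsubstituted methylene end. The drawn product `C[C@@:9]1(C2CC2)[CH2:1][N:4]=[N:8][N:2]1CC#N` contains a new ring of five atoms. Two bonds form: N2-C9 closes at the substituted carbon, and N4-C1 closes at the methylene end. C9-C1 and N2-N8 each drop to a single bond.

The forecaster reasoned that the cyanomethyl group would pull electron density out of the azide and help the addition slightly. It thought that the methyl and cyclopropyl groups should support positive character developing at the substituted carbon. Against this, the forecaster argued that additions of an azide to a plain alkene would be sluggish, since the azide should have to bend before it can bond. It also expected the two substituents to hamper the bond to the fully substituted carbon. For the reaction energy, the forecaster reasoned that two pi bonds would be traded for two sigma bonds with a clear release of energy. It thought that the lost stabilisation of the azide and the new quaternary centre should take some of that release back.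

A height needs a convention: the level is ωB97M-V/def2-TZVP//B3LYP-D3(BJ)/def2-SVP in the gas phase and the energies are given in electronic energy, unless something else is named; a barrier is counted from the separated molecules. For the saddle point, whose reacting atoms form a ring of five atoms, the calculation finds a 17.3 kcal/mol barrier in electronic energy above the separated molecules at ωB97M-V/def2-TZVP//B3LYP-D3(BJ)/def2-SVP in the gas phase. On the height, the blind forecast of 24.0 kcal/mol for the barrier in electronic energy above the separated molecules at ωB97M-V/def2-TZVP//B3LYP-D3(BJ)/def2-SVP in the gas phase lies 6.7 kcal/mol over the calculated value. The product side is described by a reaction energy of -33.3 kcal/mol in electronic energy between the separate, relaxed molecules of the two sides at ωB97M-V/def2-TZVP//B3LYP-D3(BJ)/def2-SVP in the gas phase. The blind forecast of -30.0 kcal/mol for the reaction energy in electronic energy between the separate, relaxed molecules of the two sides at ωB97M-V/def2-TZVP//B3LYP-D3(BJ)/def2-SVP in the gas phase lies 3.3 kcal/mol over the calculated value.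

The starting point of the count comes next. The two partners can form a complex ahead of the saddle point, and from that zero the same saddle point shows a 22.1 kcal/mol barrier in electronic energy above the complex of the two partners at ωB97M-V/def2-TZVP//B3LYP-D3(BJ)/def2-SVP in the gas phase. At the level of the geometry itself, counted from the complex of the two partners the barrier in electronic energy at B3LYP-D3(BJ)/def2-SVP in the gas phase is 6.2 kcal/mol higher than counted from the separated molecules. One caution: in a basis of this size each partner borrows the other's basis functions once the two are close, which lowers the complex and the transition state by a few kcal/mol against the separated molecules (basis-set superposition).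

The level of theory is the next variable, and with the saddle point and the minima on both sides kept as optimised at B3LYP-D3(BJ)/def2-SVP, the barrier in electronic energy above the separated molecules in the gas phase comes to 10.2 kcal/mol at B3LYP-D3(BJ)/def2-SVP, 17.6 kcal/mol at B3LYP/6-31G(d), 15.7 kcal/mol at ωB97X-D/6-311+G(d,p), 14.6 kcal/mol at ωB97X-D/def2-SVP and 17.3 kcal/mol at ωB97M-V/def2-TZVP. Against the geometry's own level, in electronic energy in the gas phase, the change from B3LYP-D3(BJ)/def2-SVP to B3LYP/6-31G(d)//B3LYP-D3(BJ)/def2-SVP raises the barrier, counted from the separated molecules, by 7.3 kcal/mol. For another functional, in electronic energy in the gas phase, the change from B3LYP-D3(BJ)/def2-SVP to ωB97X-D/6-311+G(d,p)//B3LYP-D3(BJ)/def2-SVP raises the barrier, counted from the separated molecules, by 5.5 kcal/mol. With the compact basis, in electronic energy in the gas phase, the change from B3LYP-D3(BJ)/def2-SVP to ωB97X-D/def2-SVP//B3LYP-D3(BJ)/def2-SVP raises the barrier, counted from the separated molecules, by 4.3 kcal/mol.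

The medium remains. For toluene, going from the gas phase to the SMD (solvation model based on density) continuum model of toluene at B3LYP-D3(BJ)/def2-SVP, in electronic energy, moves the barrier, counted from the separated molecules, by 0.3 kcal/mol, which counts as about the same. For acetonitrile in the same model, going from the gas phase to the SMD (solvation model based on density) continuum model of acetonitrile at B3LYP-D3(BJ)/def2-SVP, in electronic energy, moves the barrier, counted from the separated molecules, by 0.3 kcal/mol, which counts as about the same. In the conductor-like description, going from the gas phase to a conductor-like polarizable continuum model of acetonitrile at B3LYP-D3(BJ)/def2-SVP, in electronic energy, raises the barrier, counted from the separated molecules, by 1.5 kcal/mol.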